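The step as drawn is `Cl[C:8]([CH:3]=[CH2:4])=[CH2:5].Clc1ccccc1[CH:2]=[O:9]>>Clc1ccccc1[C@@H:2]1[CH2:4][CH:3]=[C:8](Cl)[CH2:5][O:9]1`. In the first molecule, chlorine sits on C8, the inner carbon bonded to the methylene end C5. Its neighbour C3 carries a hydrogen and is bonded to the other methylene end, C4. In the second molecule, C2 is the carbon of an aldehyde group. It bears a benzene ring with a chlorine on the neighbouring ring carbon, and its doubly bonded partner is O9.

Which bonds must change? C4-C2 forms and C5-O9 forms, and a ring of six atoms closes. C2-O9 drops to a single bond, as do C4-C3 and C8-C5, while C3-C8 rises to a double bond. The transition state is exo. As drawn, from left to right, this step is a hetero-Diels-Alder reaction of a diene with a heterodienophile.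

How high is the barrier, and is it one number or several? What follows is electronic energy at ωB97M-V/def2-TZVP on geometries from B3LYP-D3(BJ)/def2-SVP in the gas phase, with each barrier counted from the separated molecules, wherever nothing else is named. On that footing, the calculation finds a 26.7 kcal/mol barrier in electronic energy above the separated molecules at ωB97M-V/def2-TZVP//B3LYP-D3(BJ)/def2-SVP in the gas phase.

What does vibration at its lowest level add? Zero-point energy is the vibrational energy that a molecule keeps even at absolute zero. Counting it, the step has a 28.4 kcal/mol barrier in electronic energy with zero-point energy above the separated molecules at ωB97M-V/def2-TZVP//B3LYP-D3(BJ)/def2-SVP in the gas phase. Seen at the geometry level, at B3LYP-D3(BJ)/def2-SVP in the gas phase, electronic energy with zero-point energy in place of electronic energy raises the barrier, counted from the separated molecules, by 1.7 kcal/mol.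

Where does enthalpy place the step? The computed value is a 27.6 kcal/mol barrier in enthalpy above the separated molecules at ωB97M-V/def2-TZVP//B3LYP-D3(BJ)/def2-SVP in the gas phase. The matching comparison reads differently: at B3LYP-D3(BJ)/def2-SVP in the gas phase, enthalpy in place of electronic energy moves the barrier, counted from the separated molecules, by 0.9 kcal/mol: the two values count as about the same.

What does the step cost in free energy, with every vibration treated as harmonic? The step now has a 41.7 kcal/mol barrier in free energy (harmonic, 1 atm) above the separated molecules at ωB97M-V/def2-TZVP//B3LYP-D3(BJ)/def2-SVP in the gas phase. In the same terms, at B3LYP-D3(BJ)/def2-SVP in the gas phase, free energy (harmonic, 1 atm) in place of electronic energy raises the barrier, counted from the separated molecules, by 15.0 kcal/mol.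

How much hangs on the treatment of the low modes? With those modes handled after Grimme, the step has a 42.7 kcal/mol barrier in free energy (low modes after Grimme, 1 atm) above the separated molecules at ωB97M-V/def2-TZVP//B3LYP-D3(BJ)/def2-SVP in the gas phase. Here too there is a shift: at B3LYP-D3(BJ)/def2-SVP in the gas phase, free energy (low modes after Grimme, 1 atm) in place of electronic energy raises the barrier, counted from the separated molecules, by 16.0 kcal/mol.

What remains is the standard state, taken now as a concentration. The harmonic treatment then gives a 39.9 kcal/mol barrier in free energy (harmonic, 1 M) above the separated molecules at ωB97M-V/def2-TZVP//B3LYP-D3(BJ)/def2-SVP in the gas phase. For this choice, at B3LYP-D3(BJ)/def2-SVP in the gas phase, free energy (harmonic, 1 M) in place of electronic energy raises the barrier, counted from the separated molecules, by 13.2 kcal/mol. The low modes after Grimme give a 40.8 kcal/mol barrier in free energy (low modes after Grimme, 1 M) above the separated molecules at ωB97M-V/def2-TZVP//B3LYP-D3(BJ)/def2-SVP in the gas phase. For that last choice, at B3LYP-D3(BJ)/def2-SVP in the gas phase, free energy (low modes after Grimme, 1 M) in place of electronic energy raises the barrier, counted from the separated molecules, by 14.1 kcal/mol.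

Where does the step lead? The path has a reaction energy of -20.2 kcal/mol in electronic energy between the minima at the two ends of the path at B3LYP-D3(BJ)/def2-SVP in the gas phase. The path shows a reaction energy of -23.8 kcal/mol in electronic energy between the minima at the two ends of the path at ωB97M-V/def2-TZVP//B3LYP-D3(BJ)/def2-SVP in the gas phase.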